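Start with what you can read off the drawing, the groups on and next to the reacting atoms: `C[C:2](C)=[C:7]=O.C1[CH:1]=[CH:9]1>>C[C:2]1(C)[C:7](=O)[C@@H:1]2C[C@H:9]12`. As drawn, from left to right, this step is a [2+2] cycloaddition of a ketene with an alkene to a cyclobutanone. What sits on the left? The ketene `C[C:2](C)=[C:7]=O` has two methyl groups on C2, and C7, joined to C2 by a double bond, carries the oxygen through a double bond of its own. The partner `[CH:9]1=[CH:1]C1` is a ring of three carbons: C1 and C9 are joined by a double bond, each bears one hydrogen, and both are bonded to the ring's methylene carbon. And on the right? The product `C[C:2]1(C)[C:7](=O)[C@@H:1]2C[C@@H:9]21` has two fused rings: a four-membered ring of C2, C7, C1 and C9 shares C1-C9 with a three-membered ring. Which bonds are new? C2-C9 forms and C7-C1 forms. Which are gone? None breaks outright: C2-C7 drops to a single bond, and C1-C9 drops to a single bond. All energies are electronic energies in the gas phase; the geometries come from B3LYP-D3(BJ)/def2-SVP and stay the same at both levels; by reaction energy is meant the difference between the separate, relaxed molecules of the two sides. At B3LYP/def2-SVP this step's reaction energy is -49.8 kcal/mol; at B3LYP-D3(BJ)/def2-SVP it is -56.0 kcal/mol, a shift of -6.2 kcal/mol. Among the 85 steps counted for this class, shifts run from -7.5 kcal/mol to -5.0 kcal/mol in eight cases of ten, with a median of -6.2 kcal/mol; among those counted, this step lies inside that span. On a further step of the class, its reaction energy at B3LYP/def2-SVP less 6.2 kcal/mol stands for the one at B3LYP-D3(BJ)/def2-SVP, allowing 1.3 kcal/mol, that span's farthest reach from its median; such a margin covers the move from one level to the other and says nothing of the error left at the second. On this step -49.8 kcal/mol less 6.2 kcal/mol gives -56.0 kcal/mol, which is the value computed at B3LYP-D3(BJ)/def2-SVP to the tenth.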